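Notes to self on one fragmentation step, written so that I can reread them cold. What the forecaster could see: the drawn structures, the list of bonds that change, the level and the medium. What it could not see: any energy, any length, any bond order from the calculation.

The reactant is `C#CC(=O)CC(C)CN`, with labels `C#C[C:5](=O)[CH2:8][CH:2](C)[CH2:4]N`. C5 is the carbonyl carbon and it also carries the ethynyl group. C8 is the methylene next to it. C2 is the branched carbon with the methyl group, and C4 is the methylene that bears the amino group. The products are propene, `[CH2:8]=[CH:2]C`, and the aminoketone `C#C[C:5](=O)[CH2:4]N`. Reading the drawings against each other: C4-C5 forms, C2-C4 breaks, C8-C5 breaks, and C2-C8 rises to a double bond. The reacting atoms C2, C4, C5 and C8 make up a ring of four atoms at the transition state. In effect the aminomethyl carbon moves from C2 over to the carbonyl carbon, and the rest of the chain leaves as the alkene.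

Now the forecast. The forecaster pictured a migrating alkyl group in a tight four-centre cycle, and it reasoned that such a shift would have no good orbital pathway. It expected little help from the substituents. The forecaster thought that the carbonyl oxygen and the ethynyl group could steady negative character growing on C8, and it thought that the methyl group on C2 would help the developing double bond slightly. The forecaster mistakenly judged the amino group too remote from the breaking bonds to assist, though that group sits directly on C4, one end of the breaking C2-C4 bond. It therefore expected a barrier of the kind that goes with forbidden thermal alkyl shifts, which it expected the carbonyl terminus to ease somewhat. For the geometry, the forecaster expected both partial bonds at C5 to be long and roughly balanced, and it guessed that C4-C5 would be somewhat longer than C8-C5 since migration should trail cleavage. As for the place of the saddle point, the forecaster reasoned that both bonds would be about midway in a cyclic arrangement, so it guessed a central transition state.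

On to the calculation, geometry to begin with. In the optimised saddle point I find C4-C5 measuring 1.91 Å at the transition state, against C4-C5 measuring 1.52 Å at the product end of the path. The blind forecast of 2.20 Å for C4-C5 at the transition state was 0.29 Å too long. The other bond at the carbonyl carbon starts with C8-C5 measuring 1.51 Å at the reactant end of the path, and the saddle point has C8-C5 measuring 1.61 Å at the transition state. On this bond, the forecast of 2.05 Å for C8-C5 was 0.44 Å too long. The third bond, for completeness: C2-C4 at the transition state, 2.46 Å, is longer than C8-C5, 1.61 Å.

Convention for what follows: bond orders are Wiberg bond orders in the IAO basis and charges are IAO charges, at B3LYP-D3(BJ)/def2-SVP. Bond by bond, C4-C5 stands at 58% of its change in bond order at the transition state, and C2-C4 stands at 81% of its change in bond order. By contrast C8-C5 stands at 18% of its change in bond order. So the guess that migration would trail cleavage does not hold at C5, where the forming C4-C5 is ahead of the breaking C8-C5. The C8-C5 bond is also less far along than the forecaster's guess of about midway. Over the whole set, the three forming and breaking bonds have made 52% of their change in bond order on average. Where that puts the saddle point on the path: the blind forecast that the transition state would be central holds: the saddle point is central.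

Energies come at the end of these notes. Convention: barriers are counted from the minimum at the reactant end of the path; unless something else is named they are given in electronic energy, in the gas phase, at ωB97M-V/def2-TZVP//B3LYP-D3(BJ)/def2-SVP. The two ends of the path are linked by a reaction energy in electronic energy between the minima at the two ends of the path at ωB97M-V/def2-TZVP//B3LYP-D3(BJ)/def2-SVP in the gas phase that comes to 22.5 kcal/mol. A check across functionals gives a barrier of 88.7 kcal/mol in electronic energy above the minimum at the reactant end of the path at B3LYP-D3(BJ)/def2-SVP in the gas phase. Another functional yields a barrier of 95.1 kcal/mol in electronic energy above the minimum at the reactant end of the path at M06-2X/def2-TZVP//B3LYP-D3(BJ)/def2-SVP in the gas phase. The reference value for these notes is a barrier of 95.0 kcal/mol in electronic energy above the minimum at the reactant end of the path at ωB97M-V/def2-TZVP//B3LYP-D3(BJ)/def2-SVP in the gas phase. The blind forecast of 68.0 kcal/mol for the barrier in electronic energy above the minimum at the reactant end of the path at ωB97M-V/def2-TZVP//B3LYP-D3(BJ)/def2-SVP in the gas phase was 27.0 kcal/mol too low.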